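`N[O:6][CH3:5].C[CH:8]=[CH2:9]`

The single change lies on C8 of the alkene: in the hydrogen member, `N[O:6][CH3:5].C[CH:8]=[CH2:9]>>C[CH:8]([CH2:9][O:6]N)[CH3:5]`, C8 carries a hydrogen atom and one methyl group, whereas in the methyl member, `N[O:6][CH3:5].C[C:8](C)=[CH2:9]>>C[C:8](C)([CH2:9][O:6]N)[CH3:5]`, that hydrogen atom is replaced by a second methyl group. The other reactant, `[CH3:5][O:6]N`, is common to both. The drawn structures give the bond changes. C5-O6 breaks. C5-C8 forms. O6-C9 forms. C8-C9 drops to a single bond. The four reacting atoms make up a ring of four atoms at the transition state. The varied group therefore sits directly on an atom that receives a new bond, next to C9, and away from C5 and O6 in the reactants. Three questions are open. How high is each barrier? How far has each changing bond come at each saddle point? What charge sits on the substituted carbon there?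

On the energies, barriers are counted from the separate reactants, each as the data set optimised it on its own; unless something else is named they are given in electronic energy, in the gas phase, at B3LYP-D3/TZVP. The energies are the RGD1 data set's own, at B3LYP-D3/TZVP; the set assigned each saddle point to its reaction with a trained classifier and reports no path followed from any of them at a DFT level; bond orders and charges are ours, at B3LYP-D3(BJ)/def2-SVP on the data set's geometries. For the two barriers the calculation finds that from the hydrogen member to the methyl member the barrier in electronic energy at B3LYP-D3/TZVP in the gas phase (above the separate reactants, each as the data set optimised it on its own) goes up by 1.2 kcal/mol, from 67.2 kcal/mol to 68.4 kcal/mol.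

The two saddle points can now be set side by side, and for that purpose charges are IAO charges and bond orders are Wiberg bond orders in the IAO basis, at B3LYP-D3(BJ)/def2-SVP on the data set's geometries. The varied group stands on C8. The bond to ask about at the beginning is C5-C8, the new bond to that atom, along with the methyl carbon C5 and the oxygen atom that gives it up. On these quantities, the two members are about the same in the share of its change in bond order that C5-C8 has made, the share of its change in bond order that C5-O6 has made, the charge on C5, the charge on O6 and the charge on C9, all at the transition state. The neighbouring atom C9 takes the other new bond, O6-C9. For this bond, the share of its change in bond order that O6-C9 has made at the transition state of the hydrogen member, 44%, is smaller than that at the transition state of the methyl member, 51%. Within the hydrogen member the two new bonds can be compared with each other: O6-C9 and C5-C8 are about equally far along at the transition state of the hydrogen member. Then comes the substituted carbon itself. In the computed charges, the charge on C8 at the transition state of the hydrogen member, -0.15 e, is more negative than that at the transition state of the methyl member, -0.01 e. As to where the saddle points stand between reactants and product, the transition state is central in both members. The product sides remain, `CC(C)CON` and `CC(C)(C)CON`, each a single molecule. For these, the reaction energy in electronic energy at B3LYP-D3/TZVP in the gas phase (between the molecules of the two sides, each as the data set optimised it on its own) for the methyl member, -23.1 kcal/mol, is higher than that for the hydrogen member, -24.8 kcal/mol.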